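The ring to look at in `CC(C)(C)/[CH:4]=[CH:8]/[CH2:6][S@@+:2](C)[CH2-:3]>>CC(C)(C)[C@@H:4]([CH2:3][S:2]C)[CH:8]=[CH2:6]` has five atoms at the saddle point: C3, S2, C6, C8 and C4. In the reactant, C3 carries the negative charge and S2 the positive one. S2 also holds a methyl group and C6. C6 is joined to C8, C8 is double-bonded to C4, and C4 bears the tert-butyl group. Reading across the arrow, as a chemist reads any drawn step, C4-C3 forms and C6-S2 breaks. C8-C6 rises to a double bond, and C4-C8 drops to a single bond. Both formal charges are gone in the product, where C4 holds the tert-butyl group, a vinyl group and the methylene carbon C3. The step drawn here, read from left to right, is a [2,3]-sigmatropic rearrangement of an allylic sulfonium or ammonium ylide.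

The saddle point and the minima on both sides were optimised at B3LYP-D3(BJ)/def2-SVP. Every other level here is a single point on those geometries. How high is the barrier, what is the reaction energy, and how far do these numbers differ from level to level? What follows is electronic energy at B3LYP-D3(BJ)/def2-SVP in the gas phase, with each barrier counted from the reactant at its lowest located minimum, wherever nothing else is named. On that footing the calculation finds a barrier that comes to 1.9 kcal/mol in electronic energy above the reactant at its lowest located minimum at B3LYP-D3(BJ)/def2-SVP in the gas phase. The step comes with a reaction energy of -52.2 kcal/mol in electronic energy between the reactant and the product, each at its lowest located minimum at B3LYP-D3(BJ)/def2-SVP in the gas phase.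

Now hold the basis set and turn to the next level. This single point brings a barrier that comes to 3.2 kcal/mol in electronic energy above the reactant at its lowest located minimum at B3LYP/def2-SVP//B3LYP-D3(BJ)/def2-SVP in the gas phase. Its companion is a reaction energy of -50.0 kcal/mol in electronic energy between the reactant and the product, each at its lowest located minimum at B3LYP/def2-SVP//B3LYP-D3(BJ)/def2-SVP in the gas phase. Going from B3LYP-D3(BJ)/def2-SVP to B3LYP/def2-SVP//B3LYP-D3(BJ)/def2-SVP, in electronic energy in the gas phase, raises the barrier, counted from the reactant at its lowest located minimum, by 1.3 kcal/mol.

Next, the basis set changes and the rest of the level stays. Here the step has a barrier that comes to 3.9 kcal/mol in electronic energy above the reactant at its lowest located minimum at B3LYP-D3(BJ)/def2-TZVP//B3LYP-D3(BJ)/def2-SVP in the gas phase. Beside it stands a reaction energy of -45.4 kcal/mol in electronic energy between the reactant and the product, each at its lowest located minimum at B3LYP-D3(BJ)/def2-TZVP//B3LYP-D3(BJ)/def2-SVP in the gas phase. Going from B3LYP-D3(BJ)/def2-SVP to B3LYP-D3(BJ)/def2-TZVP//B3LYP-D3(BJ)/def2-SVP, in electronic energy in the gas phase, raises the barrier, counted from the reactant at its lowest located minimum, by 2.0 kcal/mol.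

Two further levels remain, and the first brings a new functional and a new basis set. It gives a barrier that comes to 5.2 kcal/mol in electronic energy above the reactant at its lowest located minimum at M06-2X/6-31G(d)//B3LYP-D3(BJ)/def2-SVP in the gas phase. The step then carries a reaction energy of -58.9 kcal/mol in electronic energy between the reactant and the product, each at its lowest located minimum at M06-2X/6-31G(d)//B3LYP-D3(BJ)/def2-SVP in the gas phase. Going from B3LYP-D3(BJ)/def2-SVP to M06-2X/6-31G(d)//B3LYP-D3(BJ)/def2-SVP, in electronic energy in the gas phase, raises the barrier, counted from the reactant at its lowest located minimum, by 3.3 kcal/mol.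

The last level returns to the original basis set with another functional. Its single point comes out at a barrier that comes to 5.3 kcal/mol in electronic energy above the reactant at its lowest located minimum at ωB97X-D/def2-SVP//B3LYP-D3(BJ)/def2-SVP in the gas phase. For the whole step there is a reaction energy of -57.3 kcal/mol in electronic energy between the reactant and the product, each at its lowest located minimum at ωB97X-D/def2-SVP//B3LYP-D3(BJ)/def2-SVP in the gas phase. Going from B3LYP-D3(BJ)/def2-SVP to ωB97X-D/def2-SVP//B3LYP-D3(BJ)/def2-SVP, in electronic energy in the gas phase, raises the barrier, counted from the reactant at its lowest located minimum, by 3.4 kcal/mol.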